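`COC(=O)[C:2](C(=O)OC)=[N+:5]=[N-:6].c1cc([C:9]#[CH:7])ccn1`

I start with the groups. C2 carries two ester groups and is joined to N5, and N5 to the terminal N6. C9 carries the pyridine ring, and C7, at the other end of the triple bond, carries one hydrogen. The reaction as drawn is `COC(=O)[C:2](C(=O)OC)=[N+:5]=[N-:6].c1cc([C:9]#[CH:7])ccn1>>COC(=O)[C:2]1(C(=O)OC)[N:5]=[N:6][CH:7]=[C:9]1c1ccncc1`.

As drawn, from left to right, this step is a 1,3-dipolar cycloaddition of a diazo compound to an alkyne.

Now the bonds. C2-C9 forms and N6-C7 forms in the same step. C2-N5 drops to a single bond and C9-C7 drops to a double bond. C2, C9, C7, N6 and N5 close a ring of five atoms.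

How high should the climb be? The forecaster reasoned that both partners are electron-poor. It reasoned that the two ester groups lower the occupied orbital of the dipole. It thought that the pyridine ring lowers the orbitals of the alkyne. The forecaster concluded that such a pair lacks a strong donor-acceptor drive. The barrier should therefore be higher than for a simple diazoalkane with a plain alkyne.

And the overall energy? Trading the triple bond and the diazo pi system for two new bonds and a ring should be strongly downhill. The forecaster argued that the ester conjugation of the diazo compound is lost in the product. It expected the pyridyl group to stay conjugated with the new double bond. The forecaster expected a clearly exothermic step, short of an extreme value.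

I need a convention for the energies. Here the level is ωB97M-V/def2-TZVP//B3LYP-D3(BJ)/def2-SVP in the gas phase, energies are told in electronic energy and a barrier is measured from the separated molecules, save where something else is named. The calculation finds a barrier that comes to 20.5 kcal/mol above the separated molecules, in electronic energy at ωB97M-V/def2-TZVP//B3LYP-D3(BJ)/def2-SVP in the gas phase. The blind forecast of 22.0 kcal/mol for the barrier in electronic energy above the separated molecules at ωB97M-V/def2-TZVP//B3LYP-D3(BJ)/def2-SVP in the gas phase came out 1.5 kcal/mol too high, which counts as a hit.

I go through the kinds of energy in order. Next comes a barrier that comes to 21.1 kcal/mol above the separated molecules, in electronic energy with zero-point energy at ωB97M-V/def2-TZVP//B3LYP-D3(BJ)/def2-SVP in the gas phase. Going from electronic energy to electronic energy with zero-point energy at B3LYP-D3(BJ)/def2-SVP in the gas phase moves the barrier, counted from the separated molecules, by 0.6 kcal/mol: the two values count as about the same.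

The enthalpy of activation is the electronic energy difference between saddle point and separated molecules, corrected by the zero-point and thermal terms and the pressure-volume term. In the calculation I find a barrier that comes to 20.8 kcal/mol above the separated molecules, in enthalpy at ωB97M-V/def2-TZVP//B3LYP-D3(BJ)/def2-SVP in the gas phase.

Free energy is my next stop, and here I have a barrier that comes to 33.3 kcal/mol above the separated molecules, in free energy (harmonic, 1 atm) at ωB97M-V/def2-TZVP//B3LYP-D3(BJ)/def2-SVP in the gas phase. Going from electronic energy to free energy (harmonic, 1 atm) at B3LYP-D3(BJ)/def2-SVP in the gas phase raises the barrier, counted from the separated molecules, by 12.8 kcal/mol. Next, the low modes: I read a barrier that comes to 34.7 kcal/mol above the separated molecules, in free energy (low modes after Grimme, 1 atm) at ωB97M-V/def2-TZVP//B3LYP-D3(BJ)/def2-SVP in the gas phase. Now the standard state, with harmonic modes: I note a barrier that comes to 31.5 kcal/mol above the separated molecules, in free energy (harmonic, 1 M) at ωB97M-V/def2-TZVP//B3LYP-D3(BJ)/def2-SVP in the gas phase. Both choices at once leave a barrier that comes to 32.8 kcal/mol above the separated molecules, in free energy (low modes after Grimme, 1 M) at ωB97M-V/def2-TZVP//B3LYP-D3(BJ)/def2-SVP in the gas phase. Going from electronic energy to free energy (low modes after Grimme, 1 M) at B3LYP-D3(BJ)/def2-SVP in the gas phase raises the barrier, counted from the separated molecules, by 12.3 kcal/mol.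

I keep the geometries and vary the method. One set of structures, the saddle point and the minima on both sides as optimised at B3LYP-D3(BJ)/def2-SVP, gives a barrier in electronic energy above the separated molecules in the gas phase of 15.1 kcal/mol at B3LYP-D3(BJ)/def2-SVP, 13.4 kcal/mol at B3LYP-D3(BJ)/6-31G(d), 23.5 kcal/mol at M06-2X/def2-TZVP, 21.1 kcal/mol at ωB97X-D/6-311+G(d,p) and 20.5 kcal/mol at ωB97M-V/def2-TZVP. I take each against the geometry's own method. Going from B3LYP-D3(BJ)/def2-SVP to B3LYP-D3(BJ)/6-31G(d)//B3LYP-D3(BJ)/def2-SVP, in electronic energy in the gas phase, lowers the barrier, counted from the separated molecules, by 1.7 kcal/mol. Going from B3LYP-D3(BJ)/def2-SVP to M06-2X/def2-TZVP//B3LYP-D3(BJ)/def2-SVP, in electronic energy in the gas phase, raises the barrier, counted from the separated molecules, by 8.4 kcal/mol. Going from B3LYP-D3(BJ)/def2-SVP to ωB97X-D/6-311+G(d,p)//B3LYP-D3(BJ)/def2-SVP, in electronic energy in the gas phase, raises the barrier, counted from the separated molecules, by 6.0 kcal/mol.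

Where does the step lead? The path ends with a reaction energy that comes to -32.0 kcal/mol between the minima at the two ends of the path, in electronic energy at ωB97M-V/def2-TZVP//B3LYP-D3(BJ)/def2-SVP in the gas phase. The geometry's method gives a reaction energy that comes to -27.9 kcal/mol between the minima at the two ends of the path, in electronic energy at B3LYP-D3(BJ)/def2-SVP in the gas phase. The two sides show a reaction energy that comes to -43.2 kcal/mol between the separate, relaxed molecules of the two sides, in electronic energy at ωB97M-V/def2-TZVP//B3LYP-D3(BJ)/def2-SVP in the gas phase. The blind forecast of -38.0 kcal/mol for the reaction energy in electronic energy between the separate, relaxed molecules of the two sides at ωB97M-V/def2-TZVP//B3LYP-D3(BJ)/def2-SVP in the gas phase came out 5.2 kcal/mol too high.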